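`C[C@H]1C[C@]2(C1)[O:4][CH2:8]2`

The bonds to account for are H8a-H8b, which has to be made, and C8-H8a and C8-H8b, which have to be broken, and the reaction as drawn is `C[C@H]1C[C@]2(C1)[O:4][CH2:8]2>>C[C@H]1C[C@]2(C1)[O+:4]=[C-:8]2.[H][H]`. A class means here the same pattern of bonds that form, break or change their order, between the same elements; its members are steps of two public data sets, computed anew.

The reactant, `C[C@H]1C[C@]2([CH2:8][O:4]2)C1`, is a spiro epoxide: a three-membered ring of O4, C8 and an unlabelled quaternary carbon, which is also a member of a four-membered carbon ring. In that four-membered ring, two methylene groups flank the spiro carbon, and the ring carbon across from it carries one methyl group and one hydrogen. C8 is the methylene carbon of the epoxide: it bears H8a and H8b and is bonded to O4 and to the spiro carbon. O4 is bonded to C8 and to the spiro carbon. Both hydrogens that depart sit on C8. The four-membered ring and its methyl group carry no labelled atom, and every bond in them stays as drawn.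

In this step C8-H8a and C8-H8b break, H8a-H8b forms, and the two hydrogens leave as a free molecule, `[H][H]`. C8-O4 rises to a double bond. At the saddle point H8a, H8b and C8 form a three-membered ring, and C8-O4 lies outside that ring. The other product, `C[C@H]1C[C@]2([C-:8]=[O+:4]2)C1`, has a double bond between C8 and O4 inside its three-membered ring, and C8 now has the spiro carbon and O4 as its two neighbours. C8 bears a formal negative charge and O4 a formal positive charge.

On geometries from B3LYP-D3(BJ)/def2-SVP throughout: electronic energies in the gas phase, with barriers from the minimum at the reactant end of the path. 98.1 kcal/mol at M06-2X/def2-TZVP, 95.0 kcal/mol at ωB97M-V/def2-TZVP: this step's barrier moves by -3.1 kcal/mol between the two. Over 75 steps of the class, computed alike, that change has a median of -2.8 kcal/mol; its middle eight tenths run from -3.0 kcal/mol to -2.5 kcal/mol: this step lies under the lower end of that span. In eight of ten or more of these steps the class's median, added to the barrier at M06-2X/def2-TZVP, gave the barrier at ωB97M-V/def2-TZVP to within 0.3 kcal/mol: on a next step of the class computed alike allow for that much. For this step too the sum came within the allowance: 95.3 kcal/mol, 0.3 kcal/mol from its barrier at ωB97M-V/def2-TZVP; that allowance is the span's longer side: a step can lie beyond the nearer end of the span and within the allowance; without the median added the miss is 3.1 kcal/mol; this step is itself among the 75 steps counted.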